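The 4-pyridyl member: `[CH2:8]=[O+:1][O-:5].c1cc([CH:3]=[CH2:6])ccn1>>c1cc([C@H:3]2[O:5][O:1][CH2:8][CH2:6]2)ccn1`

The dimethylcarbamoyl member: `[CH2:8]=[O+:1][O-:5].CN(C)C(=O)[CH:3]=[CH2:6]>>CN(C)C(=O)[C@H:3]1[O:5][O:1][CH2:8][CH2:6]1`

The pair shown is made of two reactions of a single class: each time, from left to right as drawn, a 1,3-dipolar cycloaddition of a carbonyl oxide to an alkene.

One group separates the two reactions: the group on C3. In the 4-pyridyl member it is a pyridine ring, joined through the ring carbon opposite its nitrogen; in the dimethylcarbamoyl member it is a carbonyl carbon that carries a nitrogen with two methyl groups. On the left-hand side of each member stand two separate molecules: the carbonyl oxide, with its atoms in the chain C8, O1, O5, and an alkene with its double bond between C3 and C6. O1 carries a formal positive charge and O5 a formal negative one. On the right-hand side stands one molecule, built around a ring of five atoms: two oxygens next to each other and three carbons. Round that ring the atoms run C3, O5, O1, C8, C6 and back to C3. The right-hand side has two bonds that the left-hand side lacks, C8-C6 and O5-C3. C8-O1 drops to a single bond, and C6-C3 drops to a single bond. The formal charges on O1 and O5 are gone. The changed group stands directly on C3, an atom whose bonds change: on the left-hand side on a carbon of the double bond, on the right-hand side on the ring carbon bonded to O5.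

The reaction energies compared are electronic ones, for the gas phase; two reaction energies within 1.0 kcal/mol of each other are too close to call; otherwise the more negative one is named as the lower; for both members the reaction energy is taken between the separate, relaxed molecules of the two sides, right-hand side less left-hand side; the same structures, those optimised at B3LYP-D3(BJ)/def2-SVP, are used at both levels.

The reaction energies at B3LYP-D3(BJ)/def2-SVP are -66.0 kcal/mol (the 4-pyridyl member) and -68.8 kcal/mol (the dimethylcarbamoyl member), so that the dimethylcarbamoyl member lies 2.8 kcal/mol lower.

The 4-pyridyl member's reaction energy at ωB97M-V/def2-TZVP amounts to -70.4 kcal/mol, the dimethylcarbamoyl member's to -72.0 kcal/mol, so that the dimethylcarbamoyl member lies 1.6 kcal/mol lower.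

Run the dimethylcarbamoyl member's reaction forwards and the 4-pyridyl member's backwards, on paper: the energy of that exchange is the dimethylcarbamoyl member's reaction energy less the 4-pyridyl member's.

The 4-pyridyl member's reaction energy shifts by -4.4 kcal/mol between B3LYP-D3(BJ)/def2-SVP and ωB97M-V/def2-TZVP; the dimethylcarbamoyl member's shifts by -3.2 kcal/mol: the difference goes from -2.8 kcal/mol to -1.6 kcal/mol, a change of 1.2 kcal/mol.

For 196 counted pairs from 175 reactions of the class, a reaction energy shifts by 4.2 kcal/mol in the median, a difference by 0.9 kcal/mol (sizes only); eight in ten differences change by 1.5 kcal/mol at most; a lower member can be named at B3LYP-D3(BJ)/def2-SVP in 136 pairs: at ωB97M-V/def2-TZVP the same member is lower in 116, the other in none, and the call is too close in 20; the pairs counted for the class include this pair.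

Looking ahead to the next pair of this class, the difference at B3LYP-D3(BJ)/def2-SVP serves as the estimate at ωB97M-V/def2-TZVP, to within 1.5 kcal/mol eight times out of ten; the lower member stays the lower in 116 of 136 pairs that can be ranked; for a single reaction energy the median shift is 4.2 kcal/mol: at least twice a difference's 0.9 kcal/mol; whether either level is right in itself, these counts do not say.

The rule, applied to this pair, misses by 1.2 kcal/mol, within the 1.5 kcal/mol allowed; at B3LYP-D3(BJ)/def2-SVP as at ωB97M-V/def2-TZVP, the lower reaction energy belongs to the dimethylcarbamoyl member.

How often such an estimate holds was counted on some computed cases of the class; for further cases it may hold less often.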